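I read the drawing before anything else: `CC(C)[C:1]#[N+:5][CH-:10][C:9](C)=[C:6](C)[CH3:4]>>CC(C)/[CH:1]=[N:5]/[CH:10]=[C:9](/C)[C:6](C)=[CH2:4]`. C1 is the nitrile carbon, and it carries an isopropyl group. N5 stands next to it with a formal positive charge. C10 is bonded to N5, bears one hydrogen and has a formal negative charge. C9 carries a methyl group and is double-bonded to C6. C6 carries two methyl groups in the reactant's drawing, and one of them is C4, which holds H4.

Now I follow the hydrogen. H4-C4 breaks. H4-C1 forms. I count the chain from C4 through C6, C9, C10 and N5 to C1, and that makes six atoms. C4-C6 rises to a double bond. C9-C10 rises to a double bond. C6-C9 drops to a single bond. On the right, both formal charges are gone, C1 bears the former H4, and C1 is double-bonded to N5.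

The step drawn here, read from left to right, is a [1,6] shift of hydrogen from a methyl group, cis to the dipole on the far carbon of the vinyl group, to the nitrile carbon of a C-vinyl nitrile ylide, giving a 2-azatriene.

What is open? How high is the barrier? From which point do I count it? How far does the number move with the method? What happens in a continuum medium?

I fix my terms now: the level is ωB97M-V/def2-TZVP//B3LYP-D3(BJ)/def2-SVP in the gas phase, the energies are given in electronic energy and a barrier is counted from the reactant at its lowest located minimum, unless something else is named. My reference number comes next: the step has a 14.6 kcal/mol barrier in electronic energy above the reactant at its lowest located minimum at ωB97M-V/def2-TZVP//B3LYP-D3(BJ)/def2-SVP in the gas phase.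

Now the zero. So far I have counted from the reactant at its lowest located minimum. The end of the path on the reactant side is a starting point of its own. Counted from there, the step has a 13.5 kcal/mol barrier in electronic energy above the minimum at the reactant end of the path at ωB97M-V/def2-TZVP//B3LYP-D3(BJ)/def2-SVP in the gas phase. I note both numbers and move on.

Next I keep the structures and change the method. With the saddle point and the minima on both sides kept as optimised at B3LYP-D3(BJ)/def2-SVP, the barrier in electronic energy above the reactant at its lowest located minimum in the gas phase comes to 12.2 kcal/mol at B3LYP-D3(BJ)/def2-SVP, 12.1 kcal/mol at B3LYP-D3(BJ)/6-31G(d), 13.4 kcal/mol at B3LYP-D3(BJ)/def2-TZVP, 13.8 kcal/mol at ωB97X-D/def2-TZVP and 14.6 kcal/mol at ωB97M-V/def2-TZVP.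

I take the shifts one at a time. From B3LYP-D3(BJ)/def2-SVP to B3LYP-D3(BJ)/6-31G(d)//B3LYP-D3(BJ)/def2-SVP the barrier, counted from the reactant at its lowest located minimum, moves by 0.1 kcal/mol: the two values count as about the same; both barriers are in electronic energy in the gas phase. Next, from B3LYP-D3(BJ)/def2-SVP to B3LYP-D3(BJ)/def2-TZVP//B3LYP-D3(BJ)/def2-SVP the barrier, counted from the reactant at its lowest located minimum, rises by 1.2 kcal/mol; both barriers are in electronic energy in the gas phase. Then, from B3LYP-D3(BJ)/def2-SVP to ωB97X-D/def2-TZVP//B3LYP-D3(BJ)/def2-SVP the barrier, counted from the reactant at its lowest located minimum, rises by 1.6 kcal/mol; both barriers are in electronic energy in the gas phase.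

The medium is my last question, with two solvents and two models for each. I begin with one solvent. The barrier, counted from the reactant at its lowest located minimum, moves by 0.7 kcal/mol on the way from the gas phase into a conductor-like polarizable continuum model of toluene, at B3LYP-D3(BJ)/def2-SVP, in electronic energy: the two values count as about the same. Next, the barrier, counted from the reactant at its lowest located minimum, rises by 1.3 kcal/mol on the way from the gas phase into the SMD (solvation model based on density) continuum model of toluene, at B3LYP-D3(BJ)/def2-SVP, in electronic energy.

I turn to the second solvent. The barrier, counted from the reactant at its lowest located minimum, rises by 1.3 kcal/mol on the way from the gas phase into a conductor-like polarizable continuum model of acetonitrile, at B3LYP-D3(BJ)/def2-SVP, in electronic energy. Next, the barrier, counted from the reactant at its lowest located minimum, rises by 2.0 kcal/mol on the way from the gas phase into the SMD (solvation model based on density) continuum model of acetonitrile, at B3LYP-D3(BJ)/def2-SVP, in electronic energy.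

That leaves the destination of the step, the neutral product on the right. The step has a reaction energy of -20.9 kcal/mol in electronic energy between the minima at the two ends of the path at B3LYP-D3(BJ)/def2-SVP in the gas phase. It has a reaction energy of -26.7 kcal/mol in electronic energy between the minima at the two ends of the path at ωB97M-V/def2-TZVP//B3LYP-D3(BJ)/def2-SVP in the gas phase.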